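Look at the groups along this chain as drawn, in the reaction in front of you: `C/[CH:9]=[C:1](\F)[CH+][CH:6]=[CH2:8]>>C[C@@H:9]1[CH2:8][CH+:6]C=[C:1]1F`. As drawn, from left to right, this step is a 4 pi electrocyclic ring closure of a pentadienyl cation. What sits on the two carbons at the ends of the chain? C9 carries a methyl group and one hydrogen. C8 is a methylene end, with two hydrogens, and it is linked to C6. What stands next to those ends? Beside C9 you find C1, which bears a fluorine atom and is joined to C9 by a double bond. Beside C8 you find C6, which has one hydrogen and is joined to C8 by a double bond. Now go to the middle of the chain. One unlabelled carbon links C1 to C6; it has one hydrogen and, as drawn, the formal positive charge. You are looking, then, at an open chain of five carbons, running C9, C1, the charged carbon, C6, C8, with no ring anywhere in it.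

Which bonds change? The two chain ends meet: C8-C9 forms, a new carbon-carbon single bond. In the same step C8-C6 drops to a single bond, and C1-C9 drops to a single bond. And what is new on the right of the arrow? A five-membered ring, closed by that new bond. C9 is now a stereocentre bearing its methyl group and one hydrogen, C8 is a ring methylene, and C6 bears the formal positive charge. C1 still bears the fluorine, and its double bond now runs to the unlabelled carbon.

Gas phase, electronic energies, barriers from the reactant at its lowest located minimum; the geometries come from B3LYP-D3(BJ)/def2-SVP. Between B3LYP-D3(BJ)/def2-SVP and ωB97M-V/def2-TZVP this step's barrier moves by -2.9 kcal/mol: from 14.9 kcal/mol to 12.0 kcal/mol. Of its class 188 steps are computed alike: for them that move has a median of -2.1 kcal/mol, and eight of ten lie between -4.1 kcal/mol and -0.4 kcal/mol: this step lies inside that span. For a next step of this class computed alike: add the class's median to the barrier at B3LYP-D3(BJ)/def2-SVP and allow for 2.0 kcal/mol: in eight of ten or more of these steps the sum lay that near the barrier at ωB97M-V/def2-TZVP. This step's own sum, 12.8 kcal/mol, misses its barrier at ωB97M-V/def2-TZVP by 0.8 kcal/mol: within the allowance; without the median added the miss is 2.9 kcal/mol; this step is one of the 188 steps counted.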